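We begin at the board with the frontier orbitals of two molecules, and we name them as we go: partner A is `COC(=O)C[C:2]#[N+:5][S-:9]`, which bears C2, N5 and S9, and partner B is `CS(=O)(=O)[C:1]#[N:4]`, which bears C1 and N4. For partner A the calculation places the HOMO of partner A at -5.8 eV at B3LYP-D3(BJ)/def2-SVP and the LUMO of partner A at -0.6 eV at B3LYP-D3(BJ)/def2-SVP. Partner B has the HOMO of partner B at -9.2 eV at B3LYP-D3(BJ)/def2-SVP and the LUMO of partner B at -1.3 eV at B3LYP-D3(BJ)/def2-SVP. Which occupied orbital faces which empty one across the narrower gap? The gap from the HOMO of partner A to the LUMO of partner B at B3LYP-D3(BJ)/def2-SVP, 4.5 eV, is smaller than the gap from the HOMO of partner B to the LUMO of partner A at B3LYP-D3(BJ)/def2-SVP, 8.7 eV.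

Now let us draw the step itself: `COC(=O)C[C:2]#[N+:5][S-:9].CS(=O)(=O)[C:1]#[N:4]>>COC(=O)C[c:2]1[n:5][s:9][c:1](S(C)(=O)=O)[n:4]1`. The step drawn here, read from left to right, is a 1,3-dipolar cycloaddition of a nitrile sulfide to a cyano group.

What does the drawing ask of us? Two bonds have to form, C2-N4 and S9-C1, and none breaks as drawn. The new ring has five atoms: C2, N5, S9, C1 and N4. C2 bears a methylene group with a methyl ester on it, and C1 bears a methylsulfonyl group. Both of those groups stay in place in the product.

How far apart do the reacting atoms stand at the saddle point? The optimised structure has C2-N4 at 2.36 Å and S9-C1 at 2.40 Å at the transition state. For comparison, the ring in the product has C2-N4 at 1.38 Å at the product end of the path and S9-C1 at 1.73 Å.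

How far has each new bond come? For that we need bond orders, and the charges are IAO charges and the bond orders are of Wiberg's kind, in the IAO basis, at B3LYP-D3(BJ)/def2-SVP. The bond order of C2-N4 at the transition state, 0.16, is smaller than that of S9-C1, 0.33. C2-N4 has covered 12% of the way to its product bond order at the transition state, and S9-C1 has covered 24% of the way to its product bond order. What about C2-N5 and N4-C1, both drawn triple in the partners? Here we find a C2-N5 bond order of 2.33 and an N4-C1 bond order of 2.59. Where between reactant and product does the saddle point lie? This is an early transition state.

Which partner gives electrons on the way there? Let us follow one reacting atom on each side. On partner A the calculation has a charge of -0.09 e on S9 at the reactant end of the path and a charge of 0.08 e on S9 at the transition state. On partner B we read a charge of -0.21 e on N4 at the reactant end of the path and a charge of -0.31 e on N4 at the transition state.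

We turn to energies, and what follows is electronic energy at PBE0-D3(BJ)/def2-SVP on geometries from B3LYP-D3(BJ)/def2-SVP in the gas phase, with each barrier counted from the separated molecules, wherever nothing else is named. What does it cost to bend each partner into its shape at the saddle point? The electronic distortion energy of partner A at B3LYP-D3(BJ)/def2-SVP in the gas phase, 11.7 kcal/mol, is larger than that of partner B, 6.3 kcal/mol. Against that cost stands an electronic interaction energy of -25.3 kcal/mol between the two distorted partners at the transition state at B3LYP-D3(BJ)/def2-SVP in the gas phase.

How high is the barrier, then? From the separated molecules the calculation gives a -7.7 kcal/mol barrier at PBE0-D3(BJ)/def2-SVP//B3LYP-D3(BJ)/def2-SVP in the gas phase, in electronic energy, above the separated molecules. Counted from the complex, we have a 1.5 kcal/mol barrier at PBE0-D3(BJ)/def2-SVP//B3LYP-D3(BJ)/def2-SVP in the gas phase, in electronic energy, above the complex of the two partners. The depth of the complex is no sharp number here: in a double-zeta basis close partners borrow each other's basis functions, and that lowers both the complex and the transition state by a few kcal/mol against the separated molecules. The minus sign means that the saddle point lies below the separated molecules, which first bind to a complex 9.2 kcal/mol below them.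

Where does the step end? For the ring `COC(=O)Cc1nsc(S(C)(=O)=O)n1` we arrive at a -74.4 kcal/mol reaction energy at PBE0-D3(BJ)/def2-SVP//B3LYP-D3(BJ)/def2-SVP in the gas phase, in electronic energy, between the separate, relaxed molecules of the two sides. With the geometries unchanged, a better level, ωB97M-V/def2-TZVP, gives this step a reaction energy of -69.0 kcal/mol.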